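The diene `Br[C:6]([CH:2]=[CH2:5])=[CH2:7]` carries its bromine on C6. C6 is bonded to the methylene end C7 and to C2, and C2 is bonded in turn to the other methylene end C5, which leaves the bromine on an inner carbon of the diene. The partner `Clc1ccccc1[CH:3]=[O:9]` has its carbon-oxygen double bond between C3 and O9, and C3 bears one hydrogen and an ortho-chlorophenyl ring.

The two molecules can join in two ways. The first way is drawn as `Br[C:6]([CH:2]=[CH2:5])=[CH2:7].Clc1ccccc1[CH:3]=[O:9]>>Clc1ccccc1[C@H:3]1[CH2:7][C:6](Br)=[CH:2][CH2:5][O:9]1`. In it C7-C3 and C5-O9 form, and these are the meta paths. The second way is drawn as `Br[C:6]([CH:2]=[CH2:5])=[CH2:7].Clc1ccccc1[CH:3]=[O:9]>>Clc1ccccc1[C@H:3]1[CH2:5][CH:2]=[C:6](Br)[CH2:7][O:9]1`. Here C5-C3 and C7-O9 form, and these are the para paths. In both ways C6-C2 rises to a double bond, while C7-C6, C2-C5 and C3-O9 drop to single bonds. Each way comes in an endo and an exo form, and the reacting atoms form a ring of six atoms at every transition state. The endo products are `Clc1ccccc1[C@H]1CC(Br)=CCO1` and `Clc1ccccc1[C@H]1CC=C(Br)CO1`, and the exo products are `Clc1ccccc1[C@@H]1CC(Br)=CCO1` and `Clc1ccccc1[C@@H]1CC=C(Br)CO1`, with the meta product named first in each pair. The endo and exo products of each regiochemistry are drawn as mirror images, but the hand is arbitrary, as each path gives both enantiomers.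

The forecaster reasoned that the bond from a diene end to C3 would be far more advanced than the bond to O9. It reasoned that the better nucleophilic end would therefore decide the regiochemistry. The forecaster thought that the bromine on C6 would act as a weak lone-pair donor and that C7 would carry the larger donor coefficient. It argued that both meta paths would thus lie below both para paths. The forecaster expected that the aryl ring would lie over the diene in the endo arrangement and that this contact would stabilise the transition state. It judged that endo would lie slightly below exo within each regiochemistry. The rising order of the barriers would then be endo meta, exo meta, endo para and exo para.

Energies are given in electronic energy at ωB97M-V/def2-TZVP//B3LYP-D3(BJ)/def2-SVP in the gas phase and a barrier is counted from the separated molecules, unless something else is named. Concerning the four paths, the blind forecast that the barriers would rise in the order the endo meta path, the exo meta path, the endo para path and the exo para path holds as far as the calculation tells them apart: in rising order of the barrier in electronic energy above the separated molecules at ωB97M-V/def2-TZVP//B3LYP-D3(BJ)/def2-SVP in the gas phase: the endo meta path, 21.3 kcal/mol; the endo para path, 23.9 kcal/mol, and the exo meta path, 24.3 kcal/mol, about the same; the exo para path, 26.2 kcal/mol.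

Within the endo pair, the endo meta path is favoured over the endo para path, of the paths computed. For this pair the calculation reports that the barrier in electronic energy above the separated molecules at ωB97M-V/def2-TZVP//B3LYP-D3(BJ)/def2-SVP in the gas phase of the endo meta path lies 2.6 kcal/mol below that of the endo para path. Turning to the meta pair, the barrier in electronic energy above the separated molecules at ωB97M-V/def2-TZVP//B3LYP-D3(BJ)/def2-SVP in the gas phase of the exo meta path lies 3.0 kcal/mol above that of the endo meta path. The remaining comparison sets the two paths that share neither regiochemistry nor shape side by side: the barrier in electronic energy above the separated molecules at ωB97M-V/def2-TZVP//B3LYP-D3(BJ)/def2-SVP in the gas phase of the exo para path lies 4.9 kcal/mol above that of the endo meta path. The series as a whole covers a range of 4.9 kcal/mol between the lowest and the highest value of the barrier in electronic energy above the separated molecules at ωB97M-V/def2-TZVP//B3LYP-D3(BJ)/def2-SVP in the gas phase in the series.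

Attention now moves to the transition states themselves. By bond order is meant the Wiberg bond order in the IAO basis, by charge the IAO charge, at B3LYP-D3(BJ)/def2-SVP. The transition state is central in all four paths. For the endo meta path, on average the two forming bonds stand at 44% of their change in bond order at the transition state of the endo meta path, and the same structure has a synchronicity of 0.96 at the transition state of the endo meta path. For the exo meta path, on average the two forming bonds stand at 43% of their change in bond order at the transition state of the exo meta path, and this structure has a synchronicity of 0.97 at the transition state of the exo meta path. Among the para paths, on average the two forming bonds stand at 44% of their change in bond order at the transition state of the endo para path, with a synchronicity of 0.99 at the transition state of the endo para path. There C5-C3 and C7-O9 are about equally far along at the transition state of the endo para path. In the exo form, on average the two forming bonds stand at 43% of their change in bond order at the transition state of the exo para path, with a synchronicity of 0.97 at the transition state of the exo para path. Likewise C7-O9 and C5-C3 are about equally far along at the transition state of the exo para path. By these measures the two forming bonds are more evenly advanced than the forecaster expected when it put the bond to C3 far ahead of the bond to O9.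

The charges on the reacting atoms come next, path by path. The optimised structure of the endo meta path carries a charge of -0.30 e on C7 at the transition state of the endo meta path, a charge of -0.12 e on C5 and a charge of -0.44 e on O9. That of the endo para path carries a charge of -0.28 e on C5 at the transition state of the endo para path, a charge of -0.13 e on C7 and a charge of -0.43 e on O9. The exo meta path has a charge of -0.30 e on C7 at the transition state of the exo meta path, a charge of -0.11 e on C5 and a charge of -0.43 e on O9. The exo para path has a charge of -0.28 e on C5 at the transition state of the exo para path, a charge of -0.12 e on C7 and a charge of -0.42 e on O9.

Now the products. In rising order of the reaction energy in electronic energy between the separate, relaxed molecules of the two sides at ωB97M-V/def2-TZVP//B3LYP-D3(BJ)/def2-SVP in the gas phase: the endo meta path, -27.9 kcal/mol, and the exo meta path, -27.9 kcal/mol, and the endo para path, -27.6 kcal/mol, and the exo para path, -27.6 kcal/mol, about the same.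

A second set of barriers stands beside the first. The calculation also gives a barrier of 15.7 kcal/mol in electronic energy above the separated molecules at B3LYP-D3(BJ)/def2-SVP in the gas phase on the endo meta path. Beside it stands a barrier of 18.2 kcal/mol in electronic energy above the separated molecules at B3LYP-D3(BJ)/def2-SVP in the gas phase on the endo para path. For the exo shape there is a barrier of 18.6 kcal/mol in electronic energy above the separated molecules at B3LYP-D3(BJ)/def2-SVP in the gas phase on the exo meta path. Its para counterpart shows a barrier of 20.6 kcal/mol in electronic energy above the separated molecules at B3LYP-D3(BJ)/def2-SVP in the gas phase on the exo para path.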